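Put this on the board and look at nothing else for a moment: `[O-][N+:4]([O-])=[C:3](c1ccccc1)c1ccccc1.[CH2:8]=[O:7]>>O=[N+:4]([O-])[C:3](c1ccccc1)(c1ccccc1)[CH2:8][O-:7]`. The forecaster pictured C3 as a flat carbon that would share its negative charge with the nitro oxygens and with the two phenyl rings. The step drawn here, read from left to right, is an addition of a nitronate to an aldehyde, the carbon-carbon step of the Henry reaction. Partner A is `[O-][N+:4]([O-])=[C:3](c1ccccc1)c1ccccc1`, which bears C3 and N4, and partner B is `[CH2:8]=[O:7]`, which bears O7 and C8.

What can you read straight off the drawing? C3 carries the two phenyl rings and the nitro nitrogen N4, and C8 is the carbonyl carbon, bonded to O7. The new bond is C3-C8. C3-N4 drops to a single bond, C8-O7 drops to a single bond, one bond from N4 to oxygen rises to a double bond, and the formal negative charge ends on O7.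

How high should the climb be? The forecaster reasoned that an unhindered and highly reactive partner B would keep the barrier low. It thought that building a quaternary carbon at C3 would cost energy. The forecaster concluded that the barrier would reflect both pulls.

And how far along the path should the saddle point lie? The forecaster judged that the alkoxide at the product end would be less stabilised than the nitronate at the start. It inferred that the step would be close to thermoneutral or mildly endothermic. That balance should place the transition state around the middle of the path. The forecaster pictured the forming bond there as still stretched but clearly developing.

Let us leave the forecast at that and go through the calculation one item at a time. Does the path pause anywhere on the way? The path runs in one stage.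

Where does the forming bond stand at the saddle point? The optimised structure has C3-C8 at 1.91 Å at the transition state. The forecast of 2.05 Å for C3-C8 came out 0.14 Å too long, which counts as a hit. Next comes C3-C8 at 1.65 Å at the product end of the path.

Now for the bond orders. Bond orders are Wiberg bond orders in the IAO basis and charges are IAO charges, at B3LYP-D3(BJ)/ma-def2-SVP (with p functions on hydrogen). How far have the changing bonds come? You read off a C3-C8 bond order of 0.55 at the transition state, a C3-N4 bond order of 1.03 and a C8-O7 bond order of 1.41. C3-C8 has made 66% of its change in bond order. The blind forecast that the transition state would be central does not hold: the saddle point is late.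

Take the two reacting carbons next, one at a time. You begin with C3 with a charge of -0.06 e at the reactant end of the path and arrive at C3 with a charge of -0.01 e at the transition state. The carbonyl carbon offers C8 with a charge of 0.16 e at the reactant end of the path and C8 with a charge of 0.06 e at the transition state.

Which orbital pair lies closer in energy? The gap from the HOMO of partner A to the LUMO of partner B at B3LYP-D3(BJ)/ma-def2-SVP (with p functions on hydrogen), 3.4 eV, is smaller than the gap from the HOMO of partner B to the LUMO of partner A at B3LYP-D3(BJ)/ma-def2-SVP (with p functions on hydrogen), 6.7 eV. The two levels in question are the HOMO of partner A at -5.1 eV at B3LYP-D3(BJ)/ma-def2-SVP (with p functions on hydrogen) and the LUMO of partner B at -1.7 eV at B3LYP-D3(BJ)/ma-def2-SVP (with p functions on hydrogen).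

Now you are ready for the energies. What follows is electronic energy at ωB97M-V/def2-TZVP on geometries from B3LYP-D3(BJ)/ma-def2-SVP (with p functions on hydrogen) in a conductor-like polarizable continuum model of dimethyl sulfoxide wherever nothing else is named, with each barrier counted from the complex of the two partners; the geometries were optimised in that medium too. What does it cost to bend each partner into shape for the saddle point? The electronic distortion energy of partner B at B3LYP-D3(BJ)/ma-def2-SVP (with p functions on hydrogen) in a conductor-like polarizable continuum model of dimethyl sulfoxide, 14.7 kcal/mol, is larger than that of partner A, 12.9 kcal/mol. Against that cost stands an electronic interaction energy of -25.1 kcal/mol between the two distorted partners at the transition state at B3LYP-D3(BJ)/ma-def2-SVP (with p functions on hydrogen) in a conductor-like polarizable continuum model of dimethyl sulfoxide.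

What about the step as a whole? It comes with a reaction energy in electronic energy between the minima at the two ends of the path at ωB97M-V/def2-TZVP//B3LYP-D3(BJ)/ma-def2-SVP (with p functions on hydrogen) in a conductor-like polarizable continuum model of dimethyl sulfoxide that comes to 2.8 kcal/mol.

That leaves the climb itself, and you get two figures for it. The calculation gives a barrier in electronic energy above the separated molecules at B3LYP-D3(BJ)/ma-def2-SVP (with p functions on hydrogen) in a conductor-like polarizable continuum model of dimethyl sulfoxide that comes to 2.4 kcal/mol. Last comes a barrier in electronic energy above the complex of the two partners at ωB97M-V/def2-TZVP//B3LYP-D3(BJ)/ma-def2-SVP (with p functions on hydrogen) in a conductor-like polarizable continuum model of dimethyl sulfoxide that comes to 6.9 kcal/mol. The blind forecast of 11.0 kcal/mol for the barrier in electronic energy above the complex of the two partners at ωB97M-V/def2-TZVP//B3LYP-D3(BJ)/ma-def2-SVP (with p functions on hydrogen) in a conductor-like polarizable continuum model of dimethyl sulfoxide came out 4.1 kcal/mol too high.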